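`CC/[N:6]=[N+:9](\C)[N-:3]C(C)=O.C[CH:7]=[CH2:4]`

Right, structures. I read the three-nitrogen chain from left to right. N6 carries the ethyl group and a double bond to N9. N9 stands in the middle, carries a methyl group and bears the formal positive charge. N3 carries the acetyl group and bears the formal negative charge. So every nitrogen has a carbon group on it, and the two charges sit on neighbouring atoms. Now the alkene. C7 carries a methyl group. C4 is the methylene end. Neither carbon bears a charge. The chain has two different ends, and the alkene has two different ends, so the pairing has to be read off the drawing: `CC/[N:6]=[N+:9](\C)[N-:3]C(C)=O.C[CH:7]=[CH2:4]>>CC[N:6]1[N:9](C)[N:3](C(C)=O)[CH2:4][C@@H:7]1C`

As drawn, from left to right, this step is a 1,3-dipolar cycloaddition of an azimine to an alkene.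

Now the bonds. Two bonds form: N6-C7 and N3-C4. N6 joins the carbon with the methyl group. N3 joins the methylene carbon. N6-N9 drops to a single bond. C7-C4 drops to a single bond. The formal charges on N9 and N3 are gone in the drawn product. That product is a ring of five atoms, with all three nitrogens in it. No atom leaves: the product holds every atom of both partners. Good, the drawing is settled. I move on to the path.

I fix my terms now. Barriers are counted from the complex of the two partners; unless something else is named they are given in electronic energy, in the gas phase, at B3LYP-D3(BJ)/def2-SVP. Bond orders are Wiberg bond orders in the IAO basis.

The path I follow passes through the endo transition state. The path runs in one stage. The atoms to watch are N6 and C7, and also N3 and C4. How far apart are they at a point on the climb? 25% into the stretch of the path in which the bonds change, the electronic energy at B3LYP-D3(BJ)/def2-SVP in the gas phase stands at 9.0 kcal/mol above the complex of the two partners; N6-C7 is 2.53 Å long (bond order 0.11), N3-C4 is 2.42 Å long (0.12).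

I keep going, up to the top of the climb. Where does the transition state lie? The transition state lies at 55% of the stretch of the path in which the bonds change. How high is it? The calculation gives a barrier in electronic energy above the complex of the two partners at B3LYP-D3(BJ)/def2-SVP in the gas phase that comes to 14.3 kcal/mol. Right beside it stands a barrier in electronic energy above the complex of the two partners at ωB97M-V/def2-TZVP//B3LYP-D3(BJ)/def2-SVP in the gas phase that comes to 19.7 kcal/mol. How far have the bond changes come at that saddle point? Judged by how far the bond changes have come at the transition state, 39% on average (under 40% early, over 60% late), the transition state is early; the per cent of the stretch says where it lies on the way, which is another measure.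

Now I pass the top and check the same two pairs of atoms again. What are the lengths and bond orders of N6-C7 and N3-C4 beyond the transition state? 73% into the stretch of the path in which the bonds change, the electronic energy at B3LYP-D3(BJ)/def2-SVP in the gas phase stands at 8.0 kcal/mol above the complex of the two partners; N6-C7 is 1.93 Å long (bond order 0.66), N3-C4 is 1.85 Å long (0.67). The point at 73% of that stretch is not the path's end: its energy stands 37.5 kcal/mol above the minimum at the product end of the path. For the whole step, the calculation has a reaction energy in electronic energy between the minima at the two ends of the path at B3LYP-D3(BJ)/def2-SVP in the gas phase that comes to -29.5 kcal/mol.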